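The substrate `c1(nn(C2CN(C([C:9](F)=[CH2:6])=O)C2)c2c1cccn2)-c1ccc(nc1)C(F)(F)F` carries a fluorine atom and a carbonyl group on C9, and its alkene partner C6 is a methylene end. The carbonyl carbon is bonded to the nitrogen of a four-membered ring. The isopropyl radical `C[CH:1]C` has its unpaired electron on C1, which bears two methyl groups.

Which bonds change? The product is `C(N1CC(n2c3ncccc3c(-c3ccc(C(F)(F)F)nc3)n2)C1)(=O)[C:9]([CH2:6][CH:1](C)C)F`. C6-C1 forms as the new bond, and C6-C9 falls to a single bond. The unpaired electron is drawn on C9 in the product.

The change drawn is an addition of a carbon radical at the methylene carbon of an alkene that bears a carbonyl group.

What could be foreseen from these structures? The forecaster reasoned that a polar match between an electron-rich radical and an electron-poor alkene would lower the barrier. It expected no dramatic acceleration from the fluorine or the amide. The forecaster reasoned that tightening the soft modes between the two partners would add somewhat to the free energy. It argued that trading a carbon-carbon pi bond for a stronger sigma bond would give an early transition state. The forming bond should then remain long.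

How long are the bonds at the transition state? The computed structure shows C6-C1 at 2.35 Å in the transition structure, beside C6-C9 measuring 1.34 Å in the transition state. The guess of 2.32 Å for C6-C1 came out 0.03 Å too short.

What do the two sides show? The reactant side has C6-C9 at 1.32 Å at the reactant end of the path, and the product side has C6-C9 at 1.47 Å at the path's end. The new bond in the product stands at a C6-C1 distance of 1.55 Å at the path's product end.

What is the barrier? The zero is the two partners' complex, with gas-phase free energy (Grimme's treatment of low modes, 1 atm and 298 K). Coordinates and energies rest on OrbMol v2, which is a neural network potential. This step has a barrier of 6.2 kcal/mol. The blind guess of 7.0 kcal/mol for the barrier ended up 0.8 kcal/mol too high. A single arrangement and conformer of the partners was followed, and a lower one is not ruled out.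

Where does the step end? The computation returns a -23.8 kcal/mol reaction energy, from start to end of the path. The potential was built to copy ωB97M-V in def2-TZVPD.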